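The question is which bonds have to be made and broken in `C[S@+:9]([CH2-:1])[CH2:6][CH2:3]c1ccc(C#N)cc1>>C[S:9][CH3:1].N#Cc1ccc([CH:3]=[CH2:6])cc1`, and what the molecules on its two sides are. The step drawn here, read from left to right, is an alpha',beta elimination of a free sulfonium ylide over five centres, the ylide carbon taking the beta hydrogen, giving an alkene and a sulfide.

H3-C1 is the bond to be made; H3-C3 and C6-S9 are the two bonds to be broken. The reactant `[CH2-:1][S@@+:9](C)[CH2:6][CH2:3]c1ccc(C#N)cc1` is the ylide: S9 bears a formal positive charge and three carbons, namely a methyl group, the methylene carbon C1 with a formal negative charge, and the methylene carbon C6. S9 is a stereocentre as drawn. C6 is joined to C3, and C3 carries H3, a second hydrogen and a benzene ring with a cyano group para to the chain. H3 passes from C3 to C1. In the product `C[S:9][CH3:1]`, dimethyl sulfide, S9 is neutral and holds two methyl groups, one of them being C1 with the former H3 as its third hydrogen. In the product `[CH2:6]=[CH:3]c1ccc(C#N)cc1`, para-cyanostyrene, C3-C6 rises to a double bond: C6 is a terminal methylene carbon with two hydrogens, and C3 bears one hydrogen and the ring.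

All energies are electronic energies in the gas phase; a reaction energy is the difference between the separate, relaxed molecules of the two sides; one set of geometries, optimised at B3LYP-D3(BJ)/def2-SVP, serves both levels. For this step the calculation gives a reaction energy of -32.5 kcal/mol at B3LYP-D3(BJ)/def2-SVP and of -28.1 kcal/mol at ωB97M-V/def2-TZVP: the reaction energy shifts by +4.4 kcal/mol. Over 50 counted steps of this class, the same change of level shifts the reaction energy by +3.0 kcal/mol in the median, by +0.4 kcal/mol to +4.4 kcal/mol in eight of ten; this step is among those counted and lies at the upper end of that span. For a further step in this class, the estimate of the reaction energy at ωB97M-V/def2-TZVP is the value at B3LYP-D3(BJ)/def2-SVP plus 3.0 kcal/mol, usually to within 2.6 kcal/mol (how far the span above reaches from its median); the margin is on the shift between the two levels alone, not on how accurate either level is. Worked on this step, -32.5 kcal/mol plus 3.0 kcal/mol makes -29.5 kcal/mol; at ωB97M-V/def2-TZVP the calculation gives -28.1 kcal/mol, a gap of 1.4 kcal/mol, inside the margin.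

How often such an estimate holds was counted on some computed cases of the class; for further cases it may hold less often.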